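The bonds to be made and broken can be read from the reaction `C[C:2](=[O:4])[N:1](C1OCCO1)[SiH3:5]>>C/[C:2]([O:4][SiH3:5])=[N:1]\C1OCCO1`: Si5-O4 forms, Si5-N1 breaks, N1-C2 rises to a double bond and C2-O4 drops to a single bond. The reactant `C[C:2](=[O:4])[N:1]([SiH3:5])C1OCCO1` is an amide of acetic acid whose nitrogen N1 carries no hydrogen. The product `C/C(=N\C1OCCO1)O[SiH3]` is a silyl imidate, an isomer of the reactant, and neither structure has a formal charge. The step drawn here, read from left to right, is a 1,3-shift of a silyl group from nitrogen to oxygen.

On the left of the arrow, C2 is a carbonyl carbon: it is doubly bonded to O4, singly bonded to N1, and bears a methyl group. O4 has C2 as its one neighbour. N1 has three neighbours: C2, Si5 and a carbon of a saturated ring. On the right of the arrow, C2 still bears the methyl group, but its double bond now runs to N1, and O4 is singly bonded to C2. O4 now has two neighbours, C2 and Si5, while N1 has two, C2 and the ring carbon. O4 and N1 are joined through C2 on both sides of the arrow, and that link of three atoms is what the silyl group crosses. Si5 carries three hydrogens in both structures, and these stay in place as drawn.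

One bond forms and one breaks, and the remaining two reacting bonds change their order. The group on N1 takes no part in these changes. It is a five-membered ring of three carbons and two oxygens. The ring carbon attached to N1 stands between the two ring oxygens and bears one hydrogen, so the atom next to N1 carries two oxygens. The other two ring carbons are methylene groups bonded to each other, and each is bonded to one ring oxygen. This ring is the same in reactant and product, and the methyl group on C2 is likewise unchanged.

Energies are electronic, at B3LYP-D3(BJ)/def2-SVP in the gas phase, counted from the minimum at the reactant end of the path; how far a bond has come means the share made of its change in Wiberg bond order between the path's two ends. 14.6 kcal/mol up to the saddle point, +5.4 kcal/mol from end to end of the path. The saddle point has Si5-O4 at 1.94 Å (bond order 0.45) and Si5-N1 at 2.03 Å (bond order 0.47). The 90 steps of its class, computed alike, have a median of 50% for how far the two forming and breaking bonds have come at the saddle point, and eight of ten lie between 47% and 55%; here it is 52% on the mean: this step lies inside that span. These steps split at their median reaction energy, +4.7 kcal/mol: the less uphill half has its saddle points at a median of 49%, the other half at 52%: in this class the bonds have come less far at the saddle points of the less uphill steps; this step is of the more uphill half. Over 154 classes computed alike the classes' saddle points lie at a median of 26% in the most downhill third of the classes, by their median reaction energies (-108.0 kcal/mol to -35.0 kcal/mol), of 39% in the middle third and of 51% in the third at the uphill end (-10.0 kcal/mol to +38.3 kcal/mol); this step's class, at +4.7 kcal/mol, stands in the last third; for related steps textbooks know this direction, the more downhill the earlier the saddle point, as the Hammond postulate. Eight of ten or more of the steps of this step's class keep within 5 points of its median; allow for as much on a next step of the class; less far the less uphill that next step is.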